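In `CC(C)(c1ccoc1)[C:9]#[CH:7].C[S:3][OH:8]>>CC(C)(c1ccoc1)/[CH:9]=[CH:7]/[S@@:3](C)=[O:8]`, C7 is the terminal alkyne carbon and still bears its own hydrogen, while C9 is joined to a quaternary carbon that carries two methyl groups and a furan ring. In the other molecule, S3 bears a methyl group and O8, and O8 bears H8. As drawn, from left to right, this step is a syn addition of a sulfenic acid to an alkyne over five centres, giving the vinyl sulfoxide. Partner A is `[CH:7]#[C:9]C(C)(C)c1ccoc1`, which bears C7 and C9, and partner B is `C[S:3][OH:8]`, which bears S3, H8 and O8. Two bonds form, C9-H8 and C7-S3, and O8-H8 breaks, while C9-C7 goes from the triple bond of the alkyne to the double bond of the product and S3-O8 goes from a single to a double bond as drawn. H8 has to travel from O8 to C9, and S3 has to reach C7. Do these changes belong to a single passage over one saddle point? How far has each bond come there? Which partner gives up electrons, what does bending each partner into shape cost, and how high is the barrier?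

By bond order is meant the Wiberg bond order in the IAO basis, by charge the IAO charge, at B3LYP-D3(BJ)/def2-SVP. In the calculation, the path runs in one stage, and along the path O8-H8 and C9-H8 change together. The optimised saddle point has lengths of 1.42 Å for C9-H8 and 2.38 Å for C7-S3 and 1.18 Å for O8-H8 at the transition state. It also has a single imaginary frequency of 1034i cm-1. Which atoms move in that mode? Of the stretching of the three forming and breaking bonds in the imaginary mode, C9-H8 makes up 54%; of the stretching of the three forming and breaking bonds in the imaginary mode, O8-H8 makes up 46%; of the stretching of the three forming and breaking bonds in the imaginary mode, C7-S3 makes up 1%. Bond by bond, the progress runs as follows: C9-H8 has covered 39% of the way to its product bond order at the transition state, O8-H8 has covered 40% of the way to its product bond order, and C7-S3 has covered 45% of the way to its product bond order. The three forming and breaking bonds have made 41% of their change in bond order on average, and the transition state is central.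

Now the direction of electron flow. Partner B has given up 0.15 e of charge at the transition state, and partner A has taken up 0.15 e of charge at the transition state. On the atoms, S3 starts with a charge of 0.33 e on S3 at the reactant end of the path and arrives at a charge of 0.62 e on S3 at the transition state. The alkyne carbon C9 starts with a charge of -0.02 e on C9 at the reactant end of the path and arrives at a charge of -0.16 e on C9 at the transition state.

The energies come next. Energies are given in electronic energy at ωB97M-V/def2-TZVP//B3LYP-D3(BJ)/def2-SVP in the gas phase, unless something else is named, and a barrier is counted from the complex of the two partners. For the cost of bending the two molecules into their saddle-point shapes, the electronic distortion energy of partner A at B3LYP-D3(BJ)/def2-SVP in the gas phase, 17.3 kcal/mol, is smaller than that of partner B, 20.8 kcal/mol. Set against this cost stands an electronic interaction energy of -30.4 kcal/mol between the two distorted partners at the transition state at B3LYP-D3(BJ)/def2-SVP in the gas phase. The step itself has a barrier in electronic energy above the complex of the two partners at ωB97M-V/def2-TZVP//B3LYP-D3(BJ)/def2-SVP in the gas phase that comes to 22.3 kcal/mol. It ends with a -23.6 kcal/mol reaction energy in electronic energy between the minima at the two ends of the path at ωB97M-V/def2-TZVP//B3LYP-D3(BJ)/def2-SVP in the gas phase.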